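How far along its path does the saddle point of the step `O=[C:3]1[O:4][C@H:11]2[CH:1]=[CH:10][C@:8]1(C(F)(F)F)[CH:5]=[C:9]2CO>>O=[C:3]=[O:4].OC[c:9]1[cH:11][cH:1][cH:10][c:8](C(F)(F)F)[cH:5]1` lie, and where does that place it among the steps of its class?

The bonds to be broken are C8-C3 and C11-O4, and the drawing shows no bond forming between atoms that were apart.

The step drawn here, read from left to right, is a retro-Diels-Alder loss of carbon dioxide from the bicyclic adduct of a 2-pyrone and an alkyne.

The reactant is a bicycle with two bridgehead carbons, C8 and C11, joined by three bridges of two atoms each. One bridge is the ester group: C3 carries the carbonyl oxygen and is joined to O4. Another bridge is the alkene of C10 and C1, each with one hydrogen, where C10 is attached to C8 and C1 is attached to C11. The remaining bridge is the alkene of C5 and C9, where C5 is attached to C8 and C9 is attached to C11.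

The bridgehead C8 carries the trifluoromethyl group, so the carbon bonded to C3 bears no hydrogen. The bridgehead C11 carries one hydrogen and holds O4 of the ester bridge. Next to C11 stands C9, which carries the hydroxymethyl group. C5, the neighbour of C8 on that same bridge, carries one hydrogen.

Both bonds that break join the ester bridge to a bridgehead: C8-C3 is a carbon-carbon bond and C11-O4 a carbon-oxygen bond. With both gone, the ester bridge leaves as carbon dioxide, `O=[C:3]=[O:4]`, in which C3 keeps its carbonyl oxygen and O4-C3 rises to a double bond. The other product is `OC[c:9]1[cH:11][cH:1][cH:10][c:8](C(F)(F)F)[cH:5]1`, a benzyl alcohol. Its benzene ring runs C8, C10, C1, C11, C9, C5 and back to C8. The substituents remain on the carbons that held them in the reactant: the trifluoromethyl group on C8 and the hydroxymethyl group on C9, with C5 between those two carbons. C11, C1, C10 and C5 each keep their hydrogen, so no hydrogen moves in this step. The reactant and both products are neutral, and none of them carries a formal charge.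

Counted from the minimum at the reactant end of the path, the energies are electronic, at B3LYP-D3(BJ)/def2-SVP in the gas phase; how far a bond has come is measured by the share made of its change in Wiberg bond order from end to end of the path.

This step's barrier is 14.7 kcal/mol and its reaction energy -55.3 kcal/mol.

The saddle point has C8-C3 at 1.79 Å (bond order 0.61) and C11-O4 at 1.91 Å (bond order 0.45).

On the mean the two breaking bonds have come 40% of their way at the saddle point; the 372 steps of its class computed alike show a median of 39%, eight of ten between 36% and 41%: this step lies at the upper edge of that span, within a point of its end.

Of these steps the half with a reaction energy of -53.4 kcal/mol or under has its saddle points at a median of 39%, the other half at 39%: within a point of each other: in this class the two halves do not part; this step is of the more downhill half.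

Three classes computed alike, in the order of their median reaction energies, each with that median and with the median of how far the bonds have come at its saddle points: this step's own class, 372 steps: -53.4 kcal/mol, 39%; 198 steps of the kind a transfer of two hydrogens from formic acid to a carbonyl group, drawn as one step: -17.6 kcal/mol, 42%; 78 steps of the kind a selenoxide syn elimination: -6.5 kcal/mol, 46%.

Over the steps of this step's class the bond in C8-C3's place is the further along at the saddle point in 0 of every 100, the one in C11-O4's place in 83; in 17 the two are level or no call can be made; in this step C11-O4 is the further along.

Eight of ten or more of the steps of this step's class keep within 3 points of its median; allow for as much on a next step of the class.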